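An acetyl group and a primary amide group stand at the two ends of one carbon-carbon double bond in the reactant of `C[C:1](/C=[C:2](/C)[C:7](=O)[NH2:3])=[O:9]>>C[C:1]1([OH:9])C=[C:2]1C.O=[C:7]=[NH:3]`. The steps classed with this one are steps that start from one molecule, taken from a public data set and computed anew; they share one pattern of bonds with it: a carbon-carbon bond forms, a hydrogen-oxygen bond forms, a carbon-carbon bond breaks, a hydrogen-nitrogen bond breaks, a carbon-nitrogen single bond becomes a double bond and a carbon-oxygen double bond becomes a single bond. Of a structure only the changing bonds, and which of them have an atom in common, decide on membership; 10 non-hydrogen atoms is the largest member's size.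

Which atoms are these? C1 is the acetyl carbon, with its methyl group and the carbonyl oxygen O9. C2, at the other end of the double bond, bears a methyl group and the amide carbon C7. C7 holds the amide oxygen and the nitrogen N3, and N3 holds two hydrogens, one of them H3. The carbon between C1 and C2 bears one hydrogen.

What changes between them? H3 passes from nitrogen to oxygen: N3-H3 breaks and O9-H3 forms. C1-O9 drops to a single bond, and N3-C7 rises to a double bond. C7-C2 breaks, and C7 leaves with its oxygen and N3 as isocyanic acid, `N=C=O`. At the saddle point the reacting atoms form a ring of six atoms.

What is new in the other product? `C[C:2]1=C[C:1]1(C)[OH:9]` has a three-membered ring, with C1-C2 as its new bond. C1 now bears a hydroxyl group, made of O9 and the former H3, beside its methyl group, and C2 bears only its methyl group outside the ring.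

Gas phase, electronic energies, barriers from the minimum at the reactant end of the path; the geometries come from B3LYP-D3(BJ)/def2-SVP. From B3LYP-D3(BJ)/def2-SVP to ωB97M-V/def2-TZVP this step's barrier goes from 85.6 kcal/mol to 88.5 kcal/mol: by +2.9 kcal/mol. In its class, 60 steps computed alike, the same change comes to +4.8 kcal/mol in the median and to between +2.3 kcal/mol and +8.0 kcal/mol in eight of ten: this step lies inside that span. Take the barrier at B3LYP-D3(BJ)/def2-SVP of a next step computed alike and add the median of its class; the barrier at ωB97M-V/def2-TZVP should lie within 3.2 kcal/mol of that: of the steps counted, eight of ten or more bear that out. Two distances for this step: 2.9 kcal/mol between its barriers at B3LYP-D3(BJ)/def2-SVP and at ωB97M-V/def2-TZVP as they stand, 1.9 kcal/mol once the median is added (90.4 kcal/mol): the latter is within the allowance. The 60 steps counted include this step.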